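Two reactions for these notes: `COC(=O)[CH2:1][C:4](C)(C)[N+:5](C)(C)[O-:3]>>COC(=O)[CH:1]=[C:4](C)C.C[N:5](C)[OH:3]` and `C[C:4](C)([CH2:1]CC#N)[N+:5](C)(C)[O-:3]>>C[C:4](C)=[CH:1]CC#N.C[N:5](C)[OH:3]`

The two reactions drawn here belong to one class: read from left to right, each is a Cope elimination.

The single change between the two structures is the group on C1: the methoxycarbonyl member carries an ester group there, joined through its carbonyl carbon, and the cyanomethyl member carries a methylene carbon that bears a cyano group. The rest of the two reactants is identical. Each is a tertiary amine oxide. N5 has a positive formal charge and is bonded to two methyl groups, to the negatively charged O3 and to C4. C4 has two methyl groups of its own and is bonded to C1, a methylene carbon that bears H1 and the varied group. The bond changes are the same in both members: H1-O3 forms, H1-C1 breaks, C4-N5 breaks, and C1-C4 rises to a double bond. The varied group therefore sits directly on a reacting atom, one that gives up a bond and becomes one end of the new double bond. C4, the other end, is next to that atom and keeps its two methyl groups. Both members give dimethylhydroxylamine, which holds N5, O3 and H1, plus an alkene. In the methoxycarbonyl member's alkene, the ester carbonyl carbon is bonded directly to C1. In the cyanomethyl member's alkene, a methylene carbon stands between C1 and the cyano group.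

A barrier means, for both members, the height above the reactant at its lowest located minimum; the barriers are given in electronic energy, all of them at B3LYP-D3(BJ)/def2-SVP; at 1.0 kcal/mol or less a gap counts as too close to call; one set of geometries, from the gas phase, serves both media. In the gas phase the barrier is 10.1 kcal/mol for the methoxycarbonyl member and 15.5 kcal/mol for the cyanomethyl member: the methoxycarbonyl member has the lower barrier, by 5.4 kcal/mol. In a conductor-like polarizable continuum model of toluene one finds a barrier of 11.9 kcal/mol for the methoxycarbonyl member and of 17.9 kcal/mol for the cyanomethyl member: the two lie 6.0 kcal/mol apart, and the methoxycarbonyl member has the lower barrier. With the change of medium the methoxycarbonyl member's barrier moves by +1.8 kcal/mol and the cyanomethyl member's by +2.4 kcal/mol; with its sign, as the cyanomethyl member's barrier less the methoxycarbonyl member's, the gap reads +5.4 kcal/mol and then +6.0 kcal/mol: a move of 0.6 kcal/mol. With 65 pairs of 82 reactions of this class counted, the same change of medium moves a barrier by 2.3 kcal/mol in the median and a pair's gap by 0.7 kcal/mol, sizes without sign; eight of ten gaps move by 1.3 kcal/mol or less; of the 57 pairs whose gap is called in the gas phase, the order in the conductor-like model of toluene is the same in 47, the reverse in none and too close to call in 10; this pair is among those counted. Turning to a further pair of the class, the gap in the gas phase stands for the gap in the conductor-like model of toluene, give or take 1.3 kcal/mol in eight cases of ten; against a gap's 0.7 kcal/mol, a barrier's own median move is 2.3 kcal/mol: twice as much or more; how true the continuum model is lies outside these numbers. The gap of this pair moves by 0.6 kcal/mol, which lies within the 1.3 kcal/mol that covers eight cases of ten; the pair's order holds: the methoxycarbonyl member has the lower barrier in the gas phase and in the conductor-like model of toluene.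

How often such an estimate holds was counted on some computed cases of the class; for further cases it may hold less often.

On the same geometries the more reliable ωB97M-V/def2-TZVP gives gas-phase barriers of 14.8 kcal/mol for the methoxycarbonyl member and 25.7 kcal/mol for the cyanomethyl member.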